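`CC(=O)[N-:2][N+:7](C)=[CH2:3].FC(F)(F)C[C:6]#[CH:4]>>CC(=O)[N:2]1[N:7](C)[CH2:3][C:6](CC(F)(F)F)=[CH:4]1`

`CC(=O)[N-:2][N+:7](C)=[CH2:3].COC(=O)OC[C:6]#[CH:4]>>COC(=O)OC[C:6]1=[CH:4][N:2](C(C)=O)[N:7](C)[CH2:3]1`

Read from left to right, both reactions drawn here are of one class: each is a 1,3-dipolar cycloaddition of an azomethine imine to an alkyne.

The azomethine imine is the same molecule in the trifluoromethyl member and in the methoxycarbonyloxy member. N2 carries an acetyl group and the formal negative charge, while N7 carries a methyl group and the formal positive charge and is double-bonded to the methylene carbon C3. The partner in each member is a terminal alkyne, with a hydrogen on C4 and a methylene carbon on C6. In both members, C3-C6 and N2-C4 form, joining the two ends of the azomethine imine to the two alkyne carbons. No bond breaks. C3-N7 drops to a single bond, and the triple bond C6-C4 is a double bond in the product. The formal charges on N2 and N7 are absent from the product as drawn.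

The one change lies beyond the methylene carbon attached to C6. In the trifluoromethyl member, that methylene carbon bears a trifluoromethyl group; in the methoxycarbonyloxy member, it bears a methoxycarbonyloxy group, attached through oxygen. C6 gains a bond, the methylene carbon is its neighbour, and the changed group stands one atom further off. Each product holds a five-membered ring of two adjacent nitrogens and three carbons. The acetyl group stays on one nitrogen, the methyl group stays on the other, and the side chain stands on a carbon of the ring double bond.

No lower barrier is named where the two lie within 1.0 kcal/mol; both members' barriers are counted from the separated molecules; the geometries come from B3LYP-D3(BJ)/def2-SVP for both kinds of energy, the harmonic frequencies from the same level; the numbers compared are barriers at B3LYP-D3(BJ)/def2-SVP in the gas phase; a free energy here means 298.15 K and an ideal gas at 1 atm for every molecule; from two separated molecules a barrier in free energy also counts the free motion that is lost when the two move as one at the saddle point, which the electronic energy leaves out.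

In electronic energy, the trifluoromethyl member has a barrier of 6.6 kcal/mol and the methoxycarbonyloxy member one of 3.5 kcal/mol; between the two lies a gap of 3.1 kcal/mol, the methoxycarbonyloxy member being the lower.

In free energy the calculation gives 20.6 kcal/mol for the trifluoromethyl member and 18.5 kcal/mol for the methoxycarbonyloxy member; the methoxycarbonyloxy member's is the lower by 2.1 kcal/mol.

From electronic energy to free energy the trifluoromethyl member's barrier moves by +14.0 kcal/mol and the methoxycarbonyloxy member's by +15.0 kcal/mol; with its sign, as the methoxycarbonyloxy member's barrier less the trifluoromethyl member's, the gap reads -3.1 kcal/mol and then -2.1 kcal/mol: a move of 1.0 kcal/mol.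

Among 150 counted pairs that 171 reactions of the class form, a barrier's move has a median size of 13.8 kcal/mol, a gap's move one of 0.6 kcal/mol, and eight of ten gaps move by no more than 1.0 kcal/mol; 104 of the pairs have a gap that is called in electronic energy: in free energy the order is kept in 91 of these, turned round in none and too close to call in 13; the class's count takes in this pair too.

Turning to a further pair of the class, carry the gap over from electronic energy to free energy unchanged and allow 1.0 kcal/mol, which covers eight cases of ten; a barrier by itself moves by 13.8 kcal/mol in the median, at least twice as far as a gap (0.6 kcal/mol); these numbers are on the change of the kind of energy alone, not on how true the harmonic treatment is.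

Worked on this pair: a move of 1.0 kcal/mol, within the allowance of 1.0 kcal/mol; the methoxycarbonyloxy member has the lower barrier in electronic energy and in free energy alike: the order holds.

How often such an estimate holds was counted on some computed cases of the class; for further cases it may hold less often.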